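`C[C@@H:2]1[CH:4]=[C:7](F)[CH2:6][S:5]1(=O)=O>>C/[CH:2]=[CH:4]/[C:7](F)=[CH2:6].O=[S:5]=O`

`CC(=O)OC[C:7]1=[CH:4][C@H:2](C)[S:5](=O)(=O)[CH2:6]1>>CC(=O)OC[C:7](/[CH:4]=[CH:2]/C)=[CH2:6].O=[S:5]=O`

Taken from left to right as drawn, the one reaction is a cheletropic loss of sulfur dioxide from a 3-sulfolene to a diene and so is the other.

In the fluoro member and the acetoxymethyl member alike, the left-hand side is a single molecule: a five-membered ring of C2, C4, C7, C6 and S5, with a methyl group on C2, two oxygen atoms on S5 and a double bond between C4 and C7. The right-hand side of each holds two molecules: sulfur dioxide, which carries S5, and an open chain of the four carbon atoms C2, C4, C7 and C6. The same bonds change in both reactions. C2-S5 and C6-S5 break. C2-C4 rises to a double bond, C7-C6 rises to a double bond, and C4-C7 drops to a single bond. C2 is a stereocentre on the left-hand side; on the right-hand side, the methyl group and C7 stand trans across C2-C4. The one group that is changed is a fluorine atom in the fluoro member and an acetoxymethyl group, attached through its methylene carbon, in the acetoxymethyl member. On each side this group is bonded to C7, an atom of both C4-C7 and C7-C6. C7 is next to C6, an atom of the breaking bond C6-S5.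

What is compared throughout is the electronic reaction energy in the gas phase; lower means further towards the negative; at 1.0 kcal/mol or less apart, two reaction energies are too close to call; one definition serves both members: right-hand side less left-hand side, taken between the separate, relaxed molecules of the two sides; the structures of reactants and products were optimised once, at B3LYP-D3(BJ)/def2-SVP, and both levels use them. At M06-2X/def2-TZVP the reaction energy of the fluoro member is 12.3 kcal/mol and that of the acetoxymethyl member 16.9 kcal/mol, so that the fluoro member lies 4.6 kcal/mol lower. At ωB97M-V/def2-TZVP, 13.1 kcal/mol is computed as the reaction energy of the fluoro member, 17.7 kcal/mol as that of the acetoxymethyl member; the difference comes to 4.6 kcal/mol, and the lower value belongs to the fluoro member. The difference, the acetoxymethyl member's reaction energy less the fluoro member's, is what a formal exchange would cost or give: the acetoxymethyl member's reaction forwards together with the fluoro member's backwards. Putting ωB97M-V/def2-TZVP in place of M06-2X/def2-TZVP shifts the fluoro member's reaction energy by +0.8 kcal/mol and the acetoxymethyl member's by +0.8 kcal/mol; the difference is +4.6 kcal/mol both times: unchanged to the tenth. From 293 reactions of this class 397 pairs were formed and counted: one reaction energy shifts by 0.9 kcal/mol and a pair's difference by 0.2 kcal/mol (median sizes); in eight pairs out of ten the difference changes by 0.5 kcal/mol at most; ranking is possible at M06-2X/def2-TZVP for 300 pairs: at ωB97M-V/def2-TZVP the ranking comes out the same in 285, opposite in none, too close to call in 15; this pair was itself counted. If the pair is a new one of this class, take the difference as it stands at M06-2X/def2-TZVP and use that value at ωB97M-V/def2-TZVP: eight pairs out of ten stay within 0.5 kcal/mol; the lower member stays the lower in 285 of 300 pairs that can be ranked; single reaction energies are shifted at least twice as much, 0.9 kcal/mol against 0.2 kcal/mol in the median; agreement between the two settings is counted; the accuracy of either level is a separate matter. The rule holds exactly here: the difference is the same to the tenth at both settings; at M06-2X/def2-TZVP as at ωB97M-V/def2-TZVP, the lower reaction energy belongs to the fluoro member.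

How often such an estimate holds was counted on some computed cases of the class; for further cases it may hold less often.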